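Let us put the two reactions on the board and read them as drawn. The ethyl member is `CC[C:1]#[N+:2][CH2-:8].COC(=O)O[CH:6]=[CH2:7]>>CC[C:1]1=[N:2][CH2:8][CH2:7][C@@H:6]1OC(=O)OC`, and the hydrogen member is `[CH:1]#[N+:2][CH2-:8].COC(=O)O[CH:6]=[CH2:7]>>COC(=O)O[C@@H:6]1[CH:1]=[N:2][CH2:8][CH2:7]1`. Both start from a linear chain of three atoms, C1, N2 and C8, with a formal positive charge on N2 and a formal negative charge on C8. Both meet the same partner, `[CH2:7]=[CH:6]OC(=O)OC`. We see C1-C6 and C8-C7 as the two new bonds, and the drawn product has a five-membered ring. C6 carries the carbonate oxygen, C7 carries two hydrogen atoms, and C8 is a methylene end in both members. The one change sits on C1: an ethyl group in one member, a hydrogen atom in the other. We note that the varied group stands directly on an atom that gains a bond.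

What should an ethyl group do at that position? The forecaster reasoned that the ethyl group would donate electron density into the linear dipole and stabilize its ground state. It argued that this stabilization would have to be given up as C1 bends. It also thought that the hydrogen partner would be more reactive because its terminus is less shielded. An ethyl group on C1 should be pushed toward the carbonate group as C1 bonds to C6, whereas a hydrogen atom should sit comfortably. The forecaster concluded that the hydrogen member would have the lower barrier, and it expected a clear gap between the two.

Unless something else is named, an energy here is an electronic energy at ωB97M-V/def2-TZVP on geometries from B3LYP-D3(BJ)/def2-SVP in the gas phase and a barrier is counted from the separated molecules. On the direction of the effect, the blind forecast that the hydrogen member would have the lower barrier does not hold: the barrier in electronic energy above the separated molecules at ωB97M-V/def2-TZVP//B3LYP-D3(BJ)/def2-SVP in the gas phase for the ethyl member, 4.6 kcal/mol, is lower than that for the hydrogen member, 7.1 kcal/mol. The blind forecast of 2.0 kcal/mol for the gap by which the hydrogen member would lie below the other, both barriers taken in electronic energy above the separated molecules at ωB97M-V/def2-TZVP//B3LYP-D3(BJ)/def2-SVP in the gas phase, came out 4.5 kcal/mol too large. Going from the hydrogen atom to the ethyl group on C1, the barrier in electronic energy above the separated molecules at ωB97M-V/def2-TZVP//B3LYP-D3(BJ)/def2-SVP in the gas phase of the ethyl member lies 2.5 kcal/mol below that of the hydrogen member.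

Now we turn to the transition states of the two members. Bond orders are Wiberg bond orders in the IAO basis and charges are IAO charges, at B3LYP-D3(BJ)/def2-SVP. The transition state is early in both members. We begin at the atom that carries the change, where the charge on C1 at the transition state of the ethyl member, 0.05 e, is more positive than that at the transition state of the hydrogen member, -0.12 e. Next we take the two forming bonds, C1-C6 and C8-C7, in each member. C8-C7 and C1-C6 are about equally far along at the transition state of the ethyl member, and at the transition state of the hydrogen member, C8-C7 and C1-C6 are about equally far along. At the other end of the chain, the ethyl member has a charge of -0.25 e on C8 at the transition state of the ethyl member, and the hydrogen member has a charge of -0.23 e on C8 at the transition state of the hydrogen member. On the alkene side and on the bonds, the two members are about the same in the share of its change in bond order that C1-C6 has made, the share of its change in bond order that C8-C7 has made, the charge on C6 and the charge on C7, all at the transition state.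

Where does the step end? Once the ring has closed, the reaction energy in electronic energy between the separate, relaxed molecules of the two sides at ωB97M-V/def2-TZVP//B3LYP-D3(BJ)/def2-SVP in the gas phase for the ethyl member, -78.6 kcal/mol, is lower than that for the hydrogen member, -76.0 kcal/mol. One more pair of barriers remains on the board, from the level of the geometries: the barrier in electronic energy above the separated molecules at B3LYP-D3(BJ)/def2-SVP in the gas phase for the hydrogen member, 4.6 kcal/mol, is higher than that for the ethyl member, 1.5 kcal/mol.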